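`Cl[C:8]([CH:7]=[CH2:1])=[CH2:9].O=C1CC[CH:6]=[C:4]1Br`

How do I work out what changes in this reaction when the group on C8 of the diene is swapped?

Which single quantity of these four reactions moves along with the barrier when that group is exchanged? To answer it, we start from a drawing, here of the chloro member: `Cl[C:8]([CH:7]=[CH2:1])=[CH2:9].O=C1CC[CH:6]=[C:4]1Br>>O=C1CC[C@H:6]2[CH2:1][CH:7]=[C:8](Cl)[CH2:9][C@@:4]12Br`.

Read the labels along the diene `[CH2:1]=[CH:7][C:8](=[CH2:9])Cl`. C1 is a terminal methylene carbon, doubly bonded to C7. C7 is singly bonded to C8, and C8 is doubly bonded to C9, the other terminal methylene carbon. The chloro group stands on C8. The other molecule, the ring ketone `O=C1CC[CH:6]=[C:4]1Br`, has five ring atoms and a double bond between C6 and C4. C4 bears the bromine and is joined directly to the carbonyl carbon, and C6 bears a hydrogen.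

What must happen to these atoms in all four reactions? Two new bonds form: C1-C6 closes at one end of the diene, and C9-C4 closes at the other. C7-C8 rises to a double bond, and C1-C7, C8-C9 and C6-C4 each drop to a single bond. At the transition state the reacting atoms form a ring of six atoms: C1, C7, C8, C9, C4 and C6.

Now look at where those changes lead. The drawn product of the chloro member is `O=C1CC[C@H:6]2[CH2:1][CH:7]=[C:8](Cl)[CH2:9][C@@:4]12Br`. It has a new ring of six carbons fused to the five-membered ketone ring, with the double bond now between C7 and C8, the bromine still on C4 and the chloro group still on C8.

What differs from member to member? The group on C8 and nothing else. Besides the chloro diene, the series holds `C=CC(=C)C` with a methyl group, `C=CC(=C)C(F)(F)F` with a trifluoromethyl group and `C=CC(=C)F` with a fluoro group. The ring ketone is the same in all four.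

Where does the group stand relative to the bonds being made? C8 is itself one of the reacting atoms, an inner carbon of the diene. It is bonded directly to C9, the atom that takes up the new bond to C4. C1, the atom that takes up the new bond to C6, lies two bonds away from C8, through C7.

As drawn, the four members fall into two pairs. In the chloro and fluoro members a halogen atom is bonded straight to C8. In the methyl and trifluoromethyl members a carbon atom is bonded to C8, carrying three hydrogens in one case and three fluorines in the other. The ring at the transition state and the atoms that take up the new bonds are shared by all four.

That leaves three things open. How high is the barrier for each member? Does the reaction energy travel with it? And how does the transition state itself look from member to member?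

Before any energy is named, one convention: unless something else is named, an energy here is an electronic energy at ωB97M-V/def2-TZVP on geometries from B3LYP-D3(BJ)/def2-SVP in the gas phase, and a barrier is counted from the separated molecules. Each member's transition state is the exo one; the endo paths are not compared here.

Set the chloro member beside the methyl member: the barrier in electronic energy above the separated molecules at ωB97M-V/def2-TZVP//B3LYP-D3(BJ)/def2-SVP in the gas phase for the chloro member, 22.7 kcal/mol, and that for the methyl member, 21.9 kcal/mol, are about the same. The other two make a second comparison: the barrier in electronic energy above the separated molecules at ωB97M-V/def2-TZVP//B3LYP-D3(BJ)/def2-SVP in the gas phase for the trifluoromethyl member, 20.9 kcal/mol, is lower than that for the fluoro member, 23.4 kcal/mol. Over the whole series, the barriers cover a range of 2.5 kcal/mol between the lowest and the highest value of the barrier in electronic energy above the separated molecules at ωB97M-V/def2-TZVP//B3LYP-D3(BJ)/def2-SVP in the gas phase in the series.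

Now take each reaction as a whole, from the separate molecules to the product. The drawn chloro product comes with a reaction energy for the chloro member of -45.0 kcal/mol in electronic energy between the separate, relaxed molecules of the two sides at ωB97M-V/def2-TZVP//B3LYP-D3(BJ)/def2-SVP in the gas phase. Beside it stands a reaction energy for the methyl member of -45.2 kcal/mol in electronic energy between the separate, relaxed molecules of the two sides at ωB97M-V/def2-TZVP//B3LYP-D3(BJ)/def2-SVP in the gas phase. Next comes a reaction energy for the trifluoromethyl member of -46.9 kcal/mol in electronic energy between the separate, relaxed molecules of the two sides at ωB97M-V/def2-TZVP//B3LYP-D3(BJ)/def2-SVP in the gas phase. The remaining reaction has a reaction energy for the fluoro member of -44.0 kcal/mol in electronic energy between the separate, relaxed molecules of the two sides at ωB97M-V/def2-TZVP//B3LYP-D3(BJ)/def2-SVP in the gas phase.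

Does the reaction energy go along with the barrier here?

Among the four members, in every pair that differs in both, the lower barrier in electronic energy above the separated molecules at ωB97M-V/def2-TZVP//B3LYP-D3(BJ)/def2-SVP in the gas phase goes with the lower reaction energy between the separate, relaxed molecules of the two sides.

Next comes the transition state itself.

Our questions about it concern the bonds, and a second convention belongs here: by bond order is meant the Wiberg bond order in the IAO basis, at B3LYP-D3(BJ)/def2-SVP. Where on the path does this point stand? The transition state is early in all four members.

Which of the two new bonds has come further, and by how much? Take the members in turn. C1-C6 stands at 44% of its change in bond order at the transition state of the chloro member, and C9-C4 stands at 27% of its change in bond order. Turn now to the methyl diene. At the transition state of the methyl member, C1-C6 is further along than C9-C4. In figures, C1-C6 stands at 45% of its change in bond order at the transition state of the methyl member, and C9-C4 stands at 26% of its change in bond order. The trifluoromethyl diene comes next: C1-C6 stands at 44% of its change in bond order at the transition state of the trifluoromethyl member, and C9-C4 stands at 27% of its change in bond order. Turning to the fluoro diene, at the transition state of the fluoro member, C1-C6 is further along than C9-C4. In figures, C1-C6 stands at 46% of its change in bond order at the transition state of the fluoro member, and C9-C4 stands at 27% of its change in bond order.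

Now return to the atom beside the group. C9 is bonded directly to C8. How long is the gap from C9 to C4 in each optimised structure? The four structures show C9-C4 measuring 2.41 Å at the transition state of the chloro member and C9-C4 measuring 2.42 Å at the transition state of the methyl member. Alongside these stand C9-C4 measuring 2.40 Å at the transition state of the trifluoromethyl member and C9-C4 measuring 2.43 Å at the transition state of the fluoro member.

One question remains: how evenly do the two forming bonds change? The calculation expresses this as one figure for each member. It reports a synchronicity of 0.76 at the transition state of the chloro member and a synchronicity of 0.73 at the transition state of the methyl member. Beside these stand a synchronicity of 0.77 at the transition state of the trifluoromethyl member and a synchronicity of 0.74 at the transition state of the fluoro member.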